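What can be read off the drawing before anything is calculated? In `[CH2:6]=[C:9]([O:4][CH2:1]/[CH:2]=[CH:8]/F)O[Si](C)(C)C` the carbon C9 carries a trimethylsilyloxy group, the oxygen O4 and a double bond to the methylene end C6. O4 is bonded to the methylene C1, and C1 to C2. C2 holds a trans double bond to C8, and C8 bears the fluorine. Apart from the silyloxy group and the fluorine, only hydrogens sit on these six atoms.

Which bonds have to change? The boat path is written `C[Si](C)(C)O[C:9](=[CH2:6])[O:4][CH2:1]/[CH:2]=[CH:8]/F>>C[Si](C)(C)O[C:9]([CH2:6][C@H:8](F)[CH:2]=[CH2:1])=[O:4]`, and the chair path `C[Si](C)(C)O[C:9](=[CH2:6])[O:4][CH2:1]/[CH:2]=[CH:8]/F>>C[Si](C)(C)O[C:9]([CH2:6][C@@H:8](F)[CH:2]=[CH2:1])=[O:4]`. On both, C6-C8 forms and O4-C1 breaks. C9-O4 rises to a double bond and C1-C2 gains double-bond character, while C6-C9 and C2-C8 each drop to a single bond. The reacting atoms form a ring of six atoms, a boat on one path and a chair on the other. As drawn, the boat path ends in `[CH2:1]=[CH:2][C@@H:8](F)[CH2:6][C:9](=[O:4])O[Si](C)(C)C` and the chair path in `[CH2:1]=[CH:2][C@H:8](F)[CH2:6][C:9](=[O:4])O[Si](C)(C)C`, but these are mirror images, and each path gives both, since the reactant is achiral.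

What tells two paths apart when every bond is shared? The forecaster reasoned that the difference would lie purely in the shape of the transition state. It reasoned that the chair would be staggered and would let the fluorine on C8 settle into a pseudoequatorial position. It thought that the boat would eclipse the two partial double bonds and would bring the fluorine lone pairs to face the oxygen lone pairs. The forecaster judged that fluorine would be small and that the penalty would stay smaller than in heavily substituted cases. The forecaster expected that the chair path would have the lower barrier, and it guessed a size for the gap between the two.

Unless something else is named, an energy here is an electronic energy at ωB97M-V/def2-TZVP on geometries from B3LYP-D3(BJ)/def2-SVP in the gas phase, and a barrier is counted from the reactant at its lowest located minimum. The blind forecast that the chair path would have the lower barrier holds: the barrier in electronic energy above the reactant at its lowest located minimum at ωB97M-V/def2-TZVP//B3LYP-D3(BJ)/def2-SVP in the gas phase on the chair path, 24.2 kcal/mol, is lower than that on the boat path, 26.8 kcal/mol. As for the size of the gap, the blind forecast of 3.0 kcal/mol for the gap by which the chair path would lie below the other, both barriers taken in electronic energy above the reactant at its lowest located minimum at ωB97M-V/def2-TZVP//B3LYP-D3(BJ)/def2-SVP in the gas phase, came out 0.4 kcal/mol too large, which counts as a hit.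

A sceptic wants that difference stated as a plain quantity between the two paths. The barrier in electronic energy above the reactant at its lowest located minimum at ωB97M-V/def2-TZVP//B3LYP-D3(BJ)/def2-SVP in the gas phase of the boat path lies 2.6 kcal/mol above that of the chair path. The chair path is favoured over the boat path, of the paths computed.

What about the two ends of the reaction, taken apart from the saddle points? The reaction energy in electronic energy between the separate, relaxed molecules of the two sides at ωB97M-V/def2-TZVP//B3LYP-D3(BJ)/def2-SVP in the gas phase on the chair path, -35.9 kcal/mol, and that on the boat path, -35.9 kcal/mol, are about the same.

How far does the gap hang on the method used for the energies? A second pair of barriers comes from the method that supplied the geometries. The barrier in electronic energy above the reactant at its lowest located minimum at B3LYP-D3(BJ)/def2-SVP in the gas phase on the boat path, 21.8 kcal/mol, is higher than that on the chair path, 19.7 kcal/mol.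

Energies alone say nothing about the structures at the top of each path, and a definition is needed before any talk of progress along a bond: by bond order is meant the Wiberg bond order in the IAO basis, by charge the IAO charge, at B3LYP-D3(BJ)/def2-SVP. The optimised boat structure has C6-C8 at 2.50 Å and O4-C1 at 1.90 Å at the boat transition state. Which of the two bonds has come further there? At the boat transition state, O4-C1 is further along than C6-C8. The chair structure, in turn, has C6-C8 at 2.43 Å and O4-C1 at 1.87 Å at the chair transition state. Does the same ordering appear on this path? At the chair transition state, C6-C8 is less advanced than O4-C1.

Where do the two saddle points stand along their paths? The transition state is early in both paths.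

Do the charges on the ring atoms tell the paths apart? The two paths are about the same in the charge on C6, the charge on O4, the charge on C1 and the charge on C8, all at the transition state.

That leaves the forming bond, set side by side across the pair: C6-C8 at the chair transition state, 2.43 Å, is shorter than that bond at the boat transition state, 2.50 Å.

Does the C6-C8 distance at the transition state go along with the barrier in this pair?

In this pair the lower barrier in electronic energy above the reactant at its lowest located minimum at ωB97M-V/def2-TZVP//B3LYP-D3(BJ)/def2-SVP in the gas phase goes with the shorter C6-C8 distance at the transition state.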